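`FC(F)(F)[C:6]([CH:7]=[CH2:1])=[CH2:5].CO/[CH:3]=[CH:2]/C#N`

Two new bonds have to be made, C1-C2 and C5-C3, and none is broken outright. The diene `FC(F)(F)[C:6]([CH:7]=[CH2:1])=[CH2:5]` offers its two methylene ends, C1 and C5. The alkene `CO/[CH:3]=[CH:2]/C#N` offers C2, which bears the cyano group, and C3, which bears the methoxy group.

What happens to the bonds in between? In the drawn structures C1-C7 drops to a single bond, C6-C5 drops to a single bond, and C2-C3 drops to a single bond. C7-C6 rises to a double bond. The trifluoromethyl group stays on C6. The product `CO[C@@H:3]1[CH2:5][C:6](C(F)(F)F)=[CH:7][CH2:1][C@H:2]1C#N` is a cyclohexene.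

What does the saddle point look like? The reacting atoms form a ring of six atoms, and the approach is exo.

How high is the barrier of this step? A number answers that only once its convention is fixed: the level is ωB97M-V/def2-TZVP//B3LYP-D3(BJ)/def2-SVP in the gas phase and the energies are given in electronic energy, unless something else is named; a barrier is counted from the separated molecules. For this saddle point the calculation gives a barrier of 20.9 kcal/mol in electronic energy above the separated molecules at ωB97M-V/def2-TZVP//B3LYP-D3(BJ)/def2-SVP in the gas phase.

What do other levels make of the same geometries? Set side by side, on the geometries optimised at B3LYP-D3(BJ)/def2-SVP, the saddle point's and those of the minima on both sides, the barrier in electronic energy above the separated molecules in the gas phase comes to 14.8 kcal/mol at B3LYP-D3(BJ)/def2-SVP, 24.6 kcal/mol at B3LYP/6-31G(d), 20.3 kcal/mol at M06-2X/def2-TZVP, 13.0 kcal/mol at PBE0-D3(BJ)/def2-SVP and 20.9 kcal/mol at ωB97M-V/def2-TZVP.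

How does each level stand against the one that supplied the geometries? Taking them in turn, going from B3LYP-D3(BJ)/def2-SVP to B3LYP/6-31G(d)//B3LYP-D3(BJ)/def2-SVP, in electronic energy in the gas phase, raises the barrier, counted from the separated molecules, by 9.8 kcal/mol. For the next functional, going from B3LYP-D3(BJ)/def2-SVP to M06-2X/def2-TZVP//B3LYP-D3(BJ)/def2-SVP, in electronic energy in the gas phase, raises the barrier, counted from the separated molecules, by 5.6 kcal/mol. In the remaining case, going from B3LYP-D3(BJ)/def2-SVP to PBE0-D3(BJ)/def2-SVP//B3LYP-D3(BJ)/def2-SVP, in electronic energy in the gas phase, lowers the barrier, counted from the separated molecules, by 1.8 kcal/mol.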